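`O=[c:6]1[o:5][n:9][c:4](-[c:3]2ccccc2Cc2ccccc2)[o:7]1>>O=[C:6]=[O:5].c1ccc(Cc2cccc[c:3]2[N:9]=[C:4]=[O:7])cc1`

`O=Cc1cccc[c:3]1-[c:4]1[n:9][o:5][c:6](=O)[o:7]1>>O=Cc1cccc[c:3]1[N:9]=[C:4]=[O:7].O=[C:6]=[O:5]`

As drawn, from left to right, either reaction is a loss of carbon dioxide from a dioxazolone to an isocyanate (the Lossen type).

One group is swapped, and that is the entire difference between the two drawings: the benzyl member carries a benzyl group on its benzene ring, and the formyl member carries a formyl group at that very ring position. Note for later on the shared core: each reactant is a benzene ring bonded to a five-membered ring made of two carbons, two oxygens and one nitrogen, with one carbonyl oxygen outside that ring. C3 is the benzene carbon that holds the heterocycle. C4 is the ring carbon bonded to C3, and it also carries N9 and O7. C6 is the carbonyl carbon, between O5 and O7, and O5 is bonded to N9.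

The bond changes are identical in both members. C3-N9 forms, while C3-C4, N9-O5 and C6-O7 break. C4-O7 rises to a double bond, and so does O5-C6.

The changed group stands on the benzene carbon next to C3, which puts it one atom away from a carbon that gains a bond and loses one. Its own atoms take part in none of these bond changes.

Two products come out of each reaction. One is carbon dioxide, built from C6, O5 and the carbonyl oxygen. The other is the isocyanate, with N9 on C3 and C4 between N9 and O7, and with the benzyl or formyl group still in its ring position.

Which barrier is the lower is said only for gaps over 1.0 kcal/mol; no structure is optimised anew for either level: the geometries are those of B3LYP-D3(BJ)/def2-SVP; both members' barriers are counted from the reactant at its lowest located minimum; every barrier below is an electronic energy in the gas phase.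

For the benzyl member the barrier at M06-2X/def2-TZVP is 46.8 kcal/mol, for the formyl member it is 46.4 kcal/mol; the gap, 0.4 kcal/mol, is too close to call.

At ωB97M-V/def2-TZVP one finds a barrier of 42.7 kcal/mol for the benzyl member and of 41.6 kcal/mol for the formyl member: the formyl member has the lower barrier, by 1.1 kcal/mol.

The benzyl member's barrier moves by -4.1 kcal/mol from M06-2X/def2-TZVP to ωB97M-V/def2-TZVP, the formyl member's by -4.8 kcal/mol; the formyl member's barrier less the benzyl member's makes a gap of -0.4 kcal/mol before the change and of -1.1 kcal/mol after, a move of 0.7 kcal/mol.

With 269 pairs of 190 reactions of this class counted, the median size of a barrier's move is 4.6 kcal/mol, that of a gap's move 0.1 kcal/mol; 0.2 kcal/mol or less is the move of eight gaps in ten; the order that is called at M06-2X/def2-TZVP, in 44 pairs, stands at ωB97M-V/def2-TZVP in 42, is turned round in none and is too close to call in 2; this pair is among those counted.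

As for a further pair of this class, the gap at M06-2X/def2-TZVP carries over to ωB97M-V/def2-TZVP as it is, within 0.2 kcal/mol in eight cases of ten; a barrier by itself moves by 4.6 kcal/mol in the median, at least twice as far as a gap (0.1 kcal/mol); the 0.2 kcal/mol comes from the spread of the gaps' moves and says nothing of the error of either level.

This pair's own move of the gap, 0.7 kcal/mol, lies beyond the 0.2 kcal/mol that covers eight cases of ten; and an order that cannot be called at M06-2X/def2-TZVP is called at ωB97M-V/def2-TZVP: the lower barrier is the formyl member's.

How often such an estimate holds was counted on some computed cases of the class; for further cases it may hold less often.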